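`[CH3:6][OH:3].C[C:1](C)=[N:8]c1cc(F)cc(F)c1`

Two bonds have to be made in this case, H6-C1 and H3-N8, and two have to be broken, H6-C6 and O3-H3, in the reaction `[CH3:6][OH:3].C[C:1](C)=[N:8]c1cc(F)cc(F)c1>>[CH2:6]=[O:3].C[CH:1](C)[NH:8]c1cc(F)cc(F)c1`. As drawn, from left to right, this step is an uncatalysed transfer of two hydrogens from an alcohol to an imine.

The left side holds two partners. In `[CH3:6][OH:3]` the carbon C6 carries three hydrogens, H6 among them, and is joined by a single bond to the oxygen O3, which carries H3. In `C[C:1](C)=[N:8]c1cc(F)cc(F)c1` the carbon C1 carries two methyl groups and is joined by a double bond to the nitrogen N8, and N8 carries a benzene ring with fluorine on two ring carbons, each meta to N8. The right side shows where the two hydrogens are placed in the drawing: the former H6 on C1, the former H3 on N8. Each of them changes partner, and each change reaches across from one molecule to the other. Two further bonds belong to the drawing. C6-O3 rises to a double bond in `C=O`. C1-N8 drops to a single bond in `CC(C)Nc1cc(F)cc(F)c1`, with the ring and both methyl groups in their old places.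

By bond order is meant the Wiberg bond order in the IAO basis. The level is B3LYP-D3(BJ)/def2-SVP in the gas phase and the energies are given in electronic energy, unless something else is named; a barrier is counted from the complex of the two partners.

The atoms to look at are H3 and H6, the two that change partner: at 2% of the stretch of the path in which the bonds change the electronic energy at B3LYP-D3(BJ)/def2-SVP in the gas phase is 10.4 kcal/mol above the complex of the two partners, with H6-C1 at 1.98 Å (bond order 0.04), H3-N8 at 1.62 Å (0.15), H6-C6 at 1.10 Å (0.92), O3-H3 at 0.99 Å (0.72).

Where does the transition state lie? The transition state comes at 44% of the stretch of the path in which the bonds change, and judged by how far the bond changes have come, the transition state is central. And what do the four bonds show there? At 44% of the stretch of the path in which the bonds change the electronic energy at B3LYP-D3(BJ)/def2-SVP in the gas phase is 31.6 kcal/mol above the complex of the two partners, with H6-C1 at 1.52 Å (bond order 0.32), H3-N8 at 1.11 Å (0.65), H6-C6 at 1.27 Å (0.59), O3-H3 at 1.44 Å (0.24). In the calculation this saddle point carries a barrier in electronic energy above the complex of the two partners at B3LYP-D3(BJ)/def2-SVP in the gas phase that comes to 31.6 kcal/mol. Beside it stands a barrier in electronic energy above the complex of the two partners at ωB97M-V/def2-TZVP//B3LYP-D3(BJ)/def2-SVP in the gas phase that comes to 38.2 kcal/mol.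

Which of the two new bonds has come further at the saddle point? At the transition state, H3-N8 is further along than H6-C1. Which of the two old bonds has given way further? At the transition state, H6-C6 is less advanced than O3-H3.

And do the four bonds change together or one after the other? Along the path H6-C6 lags behind O3-H3, and along the path H6-C6 lags behind H3-N8. The path has a single stage.

How are the midpoints of the four changes spaced along the stretch? At H3, H3-N8 is half changed at 35% of the stretch of the path in which the bonds change and O3-H3 is half changed at 35% of that stretch. At H6, H6-C1 is half changed at 51% of that stretch and H6-C6 is half changed at 50% of that stretch.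

Now the atom to look at is H6, with H6-C6 and H6-C1 on either side of it: at 50% of the stretch of the path in which the bonds change the electronic energy at B3LYP-D3(BJ)/def2-SVP in the gas phase is 30.7 kcal/mol above the complex of the two partners, with H6-C1 at 1.42 Å (bond order 0.44), H3-N8 at 1.07 Å (0.71), H6-C6 at 1.35 Å (0.47), O3-H3 at 1.52 Å (0.17).

At 50% of that stretch the path is not yet at its end: the energy there lies 30.6 kcal/mol above the minimum at the product end of the path. The calculation gives a reaction energy in electronic energy between the minima at the two ends of the path at B3LYP-D3(BJ)/def2-SVP in the gas phase that comes to 0.1 kcal/mol.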